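`C[CH:1]1C([C:4](O)=[O:3])[CH:2]1[NH2:9]`

A methyl group sits on C1, an amino group with N9 as its nitrogen sits on C2, and a carboxylic acid group with C4 as its carbon and O3 as its carbonyl oxygen sits on the third carbon of the ring in `C[CH:1]1C([C:4](O)=[O:3])[CH:2]1[NH2:9]>>[H]/[N:9]=[CH:2]/C1[C:4](O)([OH:3])[CH:1]1C`.

In this step, as in every member of its class, a carbon-carbon bond forms, a hydrogen-oxygen bond forms, a carbon-carbon bond breaks, a hydrogen-nitrogen bond breaks, a carbon-nitrogen single bond becomes a double bond and a carbon-oxygen double bond becomes a single bond; the members are steps that start from one molecule, all from a public data set and recomputed here. Membership goes by the changing bonds and by which of them share an atom, not by what else the molecule bears; the largest member has 10 non-hydrogen atoms.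

How are the reacting atoms joined in the reactant `C[CH:1]1[CH:2]([NH2:9])C1[C:4](=[O:3])O`? The molecule is a cyclopropane with one substituent on each ring carbon. C1 and C2 are bonded to each other, and each also bonded to the ring carbon that bears C4. C1 and C4 are two bonds apart, linked through that carbon. H9 is one of the two hydrogens on N9.

Which bonds change, and between which atoms? On the ring, C2-C1 breaks and C1-C4 forms. On the nitrogen side, N9-H9 breaks and C2-N9 rises to a double bond. On the acid side, O3-H9 forms and C4-O3 drops to a single bond. At the saddle point C1, C4, O3, H9, N9 and C2 form a ring of six atoms.

What is new in the product `[H]/[N:9]=[CH:2]/C1[CH:1](C)[C:4]1(O)[OH:3]`? Its three-membered ring holds C1, C4 and the carbon that bore C4 in the reactant. C4 now bears two hydroxyl groups, and C2, outside the ring, is the carbon of an imine with one hydrogen on N9.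

One level throughout, B3LYP-D3(BJ)/def2-SVP, geometries and harmonic frequencies included; 298.15 K, an ideal gas at 1 atm; in this class one molecule passes through the saddle point; each barrier is taken from the minimum at the reactant end of the path. From electronic to Gibbs free energy a barrier adds three changes: zero-point energy, thermal enthalpy, and entropy times minus the temperature. For this step the calculation gives 55.6 kcal/mol in electronic energy and 52.2 kcal/mol in free energy: its correction is -3.4 kcal/mol. 53 of this class's steps give a median correction of -2.5 kcal/mol; their middle four fifths span -3.8 kcal/mol to -1.2 kcal/mol; the step told here lies inside that range. Taking 2.5 kcal/mol off the electronic barrier of each of these steps gave the one in free energy to within 1.3 kcal/mol in at least four cases in five: the margin to keep. Checked on this step itself: 53.1 kcal/mol from the rule, 52.2 kcal/mol from the calculation, a distance of 0.9 kcal/mol, inside the margin.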